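How high is the barrier when diazomethane adds to this ring alkene, and which number should I quote?

Let us begin with what sits on the reacting atoms in `[CH2:8]=[N+:5]=[N-:7].C1C[CH:6]=[C:4](C2OCCO2)C1>>C1C[C@@H:6]2[CH2:8][N:5]=[N:7][C@:4]2(C2OCCO2)C1`. C4 bears the dioxolane ring, whose acetal carbon carries two oxygens, and it also holds a ring methylene group. Its partner across the double bond, C6, bears one hydrogen and a ring methylene group. In the other molecule, C8 is the methylene end, N5 is the central nitrogen with a formal plus charge, and N7 is the terminal nitrogen with a formal minus charge.

Two bonds form, C8-C6 and N7-C4. C8-N5 drops to a single bond, and C6-C4 drops to a single bond. The product is a five-membered ring with two nitrogens, fused to the carbon ring.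

As drawn, from left to right, this step is a 1,3-dipolar cycloaddition of a diazo compound to an alkene.

Before any number, think as someone would who sees only the drawing. From the structures one would expect only mild activation of this alkene. The forecaster reasoned that the acetal group was a weak inductive acceptor that could not conjugate the way a carbonyl would. The forecaster judged the dipole small and reactive. It thought the barrier should lie between those of a truly electron-poor alkene and an unactivated internal alkene. The forecaster reasoned that two pi bonds would give way to two sigma bonds, so the step should release much energy. It expected some offset from the quaternary centre in the fused frame.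

Now for the numbers, and first the convention: the level is ωB97M-V/def2-TZVP//B3LYP-D3(BJ)/def2-SVP in the gas phase, the energies are given in electronic energy and a barrier is counted from the separated molecules, unless something else is named. The calculation gives a 14.7 kcal/mol barrier at ωB97M-V/def2-TZVP//B3LYP-D3(BJ)/def2-SVP in the gas phase, in electronic energy, above the separated molecules. The blind forecast of 17.0 kcal/mol for the barrier in electronic energy above the separated molecules at ωB97M-V/def2-TZVP//B3LYP-D3(BJ)/def2-SVP in the gas phase lies 2.3 kcal/mol over the calculated value.

Keep that one saddle point fixed, and change only what you count. The first step along the line of energies brings a 16.4 kcal/mol barrier at ωB97M-V/def2-TZVP//B3LYP-D3(BJ)/def2-SVP in the gas phase, in electronic energy with zero-point energy, above the separated molecules. Next comes a 15.6 kcal/mol barrier at ωB97M-V/def2-TZVP//B3LYP-D3(BJ)/def2-SVP in the gas phase, in enthalpy, above the separated molecules. The free-energy count stands at a 28.4 kcal/mol barrier at ωB97M-V/def2-TZVP//B3LYP-D3(BJ)/def2-SVP in the gas phase, in free energy (harmonic, 1 atm), above the separated molecules.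

The treatment of low modes after Grimme gives each vibration an entropy between that of a harmonic oscillator and that of a free rotor, the softer the vibration the closer to the rotor, while zero-point energy and enthalpy stay harmonic. That treatment gives a 28.6 kcal/mol barrier at ωB97M-V/def2-TZVP//B3LYP-D3(BJ)/def2-SVP in the gas phase, in free energy (low modes after Grimme, 1 atm), above the separated molecules.

Now change the standard state. The harmonic count becomes a 26.5 kcal/mol barrier at ωB97M-V/def2-TZVP//B3LYP-D3(BJ)/def2-SVP in the gas phase, in free energy (harmonic, 1 M), above the separated molecules. The count with Grimme's low modes becomes a 26.7 kcal/mol barrier at ωB97M-V/def2-TZVP//B3LYP-D3(BJ)/def2-SVP in the gas phase, in free energy (low modes after Grimme, 1 M), above the separated molecules.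

There remains the question of where you start counting. The two partners also form a complex, and that gives a second zero. From this complex the calculation finds an 18.9 kcal/mol barrier at ωB97M-V/def2-TZVP//B3LYP-D3(BJ)/def2-SVP in the gas phase, in electronic energy, above the complex of the two partners. The same zero gives a 23.2 kcal/mol barrier at ωB97M-V/def2-TZVP//B3LYP-D3(BJ)/def2-SVP in the gas phase, in free energy (harmonic, 1 M), above the complex of the two partners. So when you quote a barrier, name its kind of energy and its zero along with it.

Last, let us see where the step leads. The two sides differ by a -43.6 kcal/mol reaction energy at ωB97M-V/def2-TZVP//B3LYP-D3(BJ)/def2-SVP in the gas phase, in electronic energy, between the separate, relaxed molecules of the two sides. The path has a -39.4 kcal/mol reaction energy at ωB97M-V/def2-TZVP//B3LYP-D3(BJ)/def2-SVP in the gas phase, in electronic energy, between the minima at the two ends of the path. The geometry method gives a -32.3 kcal/mol reaction energy at B3LYP-D3(BJ)/def2-SVP in the gas phase, in electronic energy, between the minima at the two ends of the path. The blind forecast of -34.0 kcal/mol for the reaction energy in electronic energy between the separate, relaxed molecules of the two sides at ωB97M-V/def2-TZVP//B3LYP-D3(BJ)/def2-SVP in the gas phase lies 9.6 kcal/mol over the calculated value.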